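How high is the barrier to turning an amide about its axis? Look to the drawing before you look for any energy. Take `c1(Cl)[c:2]([NH:6][C:3](=[O:5])CCSc2oc(nn2)Cn2nnc3c2cccc3)[c:1](Cl)ccc1`, case A, and set beside it `[C@@H]1(C=C(F)C(=O)[C@H]([O:9]1)C)n1cnc2ncn[c:7](c12)[NH:10][C:8]([c:13]1ccccc1)=[O:11]`, case B. In each the step is a rotation about the bond from carbon to nitrogen of an N-aryl amide. Both drawings give you one shared core: a nitrogen carrying a hydrogen, a carbonyl carbon and an aromatic carbon. The surroundings part ways. In case A, C3 carries a methylene chain that runs through sulfur to an oxadiazole ring, and C2 sits in a benzene ring with a chlorine on each carbon beside it. In case B, C8 carries a phenyl ring directly through C13, and C7 belongs to a purine. The carbon next to C7 bears the ring nitrogen that holds an oxygen ring, which brings H10 within reach of O9. The neural network potential OrbMol v2 supplied both energies and geometries. Now fix what you will watch: the axis, the atoms that swap sides, and any neighbouring bond that joins in.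

Begin with case A. What happens at the carbonyl? C2 and H6 of case A trade places: C2 is on the side of O5 in the first minimum, H6 in the second minimum. In the first minimum the torsion O5-C3-N6-H6 of case A is about 170°, at the saddle point 51°, in the second minimum about 5°. At the transition state the torsion angle O5-C3-N6-C2 of case A comes to -81°; it is about 5° in the first minimum and about 175° in the second minimum. At the transition state both groups on N6 of case A lean toward O5, one on each face of the carbonyl plane. What does the axis do? At the transition state C3-N6 of case A comes to 1.44 Å; it is 1.36 Å in the first minimum and 1.36 Å in the second minimum. The sum of the three bond angles at N6 of case A is 358° in the first minimum, about 345° at the saddle point and 360° in the second minimum. C3-O5 of case A goes from 1.21 Å in the first minimum to 1.20 Å at the saddle and to 1.22 Å in the second minimum. The group joined through N6-C2 of case A turns as well, and the tilt about N6-C2, counted from flat, of case A moves from about 75° through about 25° in the transition state to about 85°.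

Turn to case B and run through the same list. The side of O11 of case B is held by C7 in the first minimum and by H10 in the second minimum. In the first minimum C8-N10 of case B is 1.39 Å, at the transition state 1.45 Å, in the second minimum 1.39 Å. Now check the contact you spotted in the drawing. The contact H10···O9 of case B moves from 2.2 Å through 2.1 Å at the saddle point to 3.1 Å. Two neighbouring bonds join in here, one on each side of the axis. A turn about C7-N10 of case B comes with the motion, and a turn about C8-C13 of case B comes with the motion.

What does all this cost? Energies are gas-phase electronic energy, counted from the starting form. You pay a climb of 17.1 kcal/mol to the saddle point for case A and a climb of 9.7 kcal/mol to the saddle point for case B. One starting conformer of each molecule was followed. The end of case A lies 3.0 kcal/mol above the start, and you pay 14.1 kcal/mol for the reverse step of case A. Counted from the start, the final form of case B is 3.8 kcal/mol higher. Each molecule has one computed transition state here, and more may exist. Now set the two climbs side by side. The barrier of case A is 7.4 kcal/mol higher than that of case B. Read that gap with both drawings in front of you, where the chlorines, the purine and the phenyl ring all sit in different places. These are different molecules, so a gap in barrier need not come from the axis alone. Last, note where these energies come from. OrbMol v2 stands in for ωB97M-V with def2-TZVPD.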